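`C[c:10]1[n:5][n:8][cH:4][n:9][n:11]1.COC(=O)[C:6](SC)=[CH2:2]>>COC(=O)[C@@:6]1(SC)[C@:10]2(C)[N:5]=[N:8][C@@H:4]([N:9]=[N:11]2)[CH2:2]1`

`C[c:10]1[n:5][n:8][cH:4][n:9][n:11]1.CC[C:6](C(=O)OC)=[CH2:2]>>CC[C@@:6]1(C(=O)OC)[C@@:10]2(C)[N:5]=[N:8][C@H:4]([N:9]=[N:11]2)[CH2:2]1`

The two reactions shown share their class: either one, taken from left to right as drawn, is a Diels-Alder reaction of an azine with an alkene or allene.

Same in the methylthio member and the ethyl member: the left-hand side holds the methyl-bearing azine ring, six atoms, four of them nitrogen. In labels the ring runs C10, N5, N8, C4, N9, N11, with the methyl group on C10 and a hydrogen on C4. Beside it stands an alkene, the double bond C6-C2, with a methylene end at C2 and a methyl ester group on C6. The right-hand side is one bicyclic molecule: C10 and C4 are the bridgeheads, spanned by the bridges N5-N8, N11-N9 and C6-C2.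

New on the right: C10-C6 and C4-C2, two bonds that the left-hand side lacks. Gone: the double bond between C6 and C2, as C6-C2 drops to a single bond. In the old ring, C10-N5, C10-N11, N8-C4 and N9-C4 each drop to a single bond. N5-N8 rises to a double bond, and so does N11-N9.

The one group that changes is the second substituent on C6: a methylthio group in the methylthio member, joined to C6 through sulfur, and an ethyl group in the ethyl member, joined through its methylene carbon. On the left it stands on C6, an atom of the double bond. On the right it stands on that same C6, now a ring carbon bonded to C10 and C2.

Neither the kind of energy nor the medium changes: each number is an electronic reaction energy in the gas phase; structures are not part of the comparison: reactants and products are those optimised at B3LYP-D3(BJ)/def2-SVP for both levels; both reaction energies are defined alike: the difference between the separate, relaxed molecules of the two sides, with the left-hand side subtracted; two reaction energies within 1.0 kcal/mol of each other are too close to call; otherwise the more negative one is named as the lower.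

The reaction energies at M06-2X/def2-TZVP are -15.0 kcal/mol (the methylthio member) and -18.7 kcal/mol (the ethyl member); the two differ by 3.7 kcal/mol, with the ethyl member the lower.

Taken at ωB97M-V/def2-TZVP, the reaction energy is -18.9 kcal/mol in the methylthio member's case and -22.1 kcal/mol in the ethyl member's; the ethyl member's reaction energy is the lower of the two, by 3.2 kcal/mol.

The ethyl member's reaction energy less the methylthio member's equals the energy of an exchange on paper, in which the ethyl member's reaction runs forwards and the methylthio member's backwards.

The methylthio member's reaction energy shifts by -3.9 kcal/mol between M06-2X/def2-TZVP and ωB97M-V/def2-TZVP; the ethyl member's shifts by -3.4 kcal/mol; the difference between the two changes by 0.5 kcal/mol, from -3.7 kcal/mol to -3.2 kcal/mol.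

The count for this class covers 319 pairs built from 277 reactions: the median sizes are 2.9 kcal/mol for the shift of a reaction energy and 0.3 kcal/mol for the change of a difference; in eight pairs out of ten the change stays at 0.7 kcal/mol or less; a lower member can be named at M06-2X/def2-TZVP in 234 pairs: at ωB97M-V/def2-TZVP the same member is lower in 206, the other in none, and the call is too close in 28; the pairs counted for the class include this pair.

If a further pair from the class is to be judged, estimate the difference at ωB97M-V/def2-TZVP by the one at M06-2X/def2-TZVP; eight times out of ten the two lie within 0.7 kcal/mol; in 206 of the 234 ranked pairs the lower member stays the same; single reaction energies are shifted at least twice as much, 2.9 kcal/mol against 0.3 kcal/mol in the median; agreement between the two settings is counted; the accuracy of either level is a separate matter.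

Carried over unchanged, this pair's difference would be off by 0.5 kcal/mol, within the 0.7 kcal/mol allowed; and the ethyl member keeps the lower reaction energy from M06-2X/def2-TZVP to ωB97M-V/def2-TZVP.

How often such an estimate holds was counted on some computed cases of the class; for further cases it may hold less often.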